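`C=[C:6](C=O)[N+:5]#[C-:2]`

The reacting carbon C6 in `C=[C:6](C=O)[N+:5]#[C-:2]>>C=[C:6](C=O)[C:2]#[N:5]` is a vinylic centre: as drawn it carries a methylene group through a double bond, a formyl group through a single bond, and the isocyano group through N5. The steps of one class all share one pattern of changing bonds between the same elements; in this step a carbon-carbon bond forms and a carbon-nitrogen bond breaks; the members are steps that start from one molecule, taken from a public data set and computed anew. In the steps of one class the same bonds change and the same ones share an atom; the members have at most 10 non-hydrogen atoms. The reactant is propenal with an isocyano group on the carbon next to the formyl group, and C6 is that carbon. Within the isocyano group, N5 and C2 are joined by a triple bond; N5 bears a formal positive charge and C2 a formal negative charge. C2 is the terminal atom of the group, with no hydrogen and no further substituent. Only one molecule enters the step, and the product is an isomer of it. In the same step C6-C2 forms and C6-N5 breaks, so both changing bonds meet at C6. New in the product is the cyano group: C6 now bears C2, C2 bears the terminal N5 through a triple bond, and neither C2 nor N5 carries a formal charge. Counted from the minimum at the reactant end of the path: electronic energies, gas phase, geometries from B3LYP-D3(BJ)/def2-SVP throughout. At M06-2X/def2-TZVP this step's barrier is 37.4 kcal/mol, at ωB97M-V/def2-TZVP 36.6 kcal/mol: a move by -0.8 kcal/mol. Of its class 155 steps are computed alike: for them that move has a median of -0.4 kcal/mol, and eight of ten lie between -1.3 kcal/mol and +1.2 kcal/mol: this step lies inside that span. A small median move, -0.4 kcal/mol: the allowance is what to mind; for a next step of this class computed alike, add the class's median to its barrier at M06-2X/def2-TZVP and allow 1.6 kcal/mol either way for the barrier at ωB97M-V/def2-TZVP: eight of ten or more of the counted steps lay inside. Taken as it is, this step's barrier at M06-2X/def2-TZVP misses the one at ωB97M-V/def2-TZVP by 0.8 kcal/mol; once the median is added the distance is 0.4 kcal/mol (the sum: 37.0 kcal/mol): within the allowance. This step belongs to the 155 steps counted.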